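`[N-:1]=[N+:6]=[O:4].C/[CH:7]=[CH:3]\CC#N>>C[C@@H:7]1[N:1]=[N:6][O:4][C@@H:3]1CC#N`

`[N-:1]=[N+:6]=[O:4].C/[CH:7]=[CH:3]\C=O>>C[C@H:7]1[N:1]=[N:6][O:4][C@H:3]1C=O`

The two reactions drawn here belong to one class: read from left to right, each is a 1,3-dipolar cycloaddition of nitrous oxide to an alkene.

Same in the cyanomethyl member and the formyl member: nitrous oxide, with N1 as its terminal nitrogen, N6 in the centre and O4 at the other end, meets a cis alkene whose double bond is C3-C7 and whose C7 carries a methyl group. Two new sigma bonds form, O4-C3 and N1-C7. C3-C7 drops to a single bond, and O4-N6 drops to a single bond too. No bond breaks as drawn. The one change is the group on C3, an atom that gains a bond: the cyanomethyl member has a methylene there carrying a cyano group, and the formyl member has an aldehyde carbon attached directly. Each product is a five-membered ring of O4, N6, N1, C7 and C3, with a nitrogen-nitrogen double bond between N1 and N6, the methyl group on C7 and the varied group on C3.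

The geometries come from B3LYP-D3(BJ)/def2-SVP for both kinds of energy, the harmonic frequencies from the same level; for either member a barrier is the height above the separated molecules; the level and the medium stay the same throughout: B3LYP-D3(BJ)/def2-SVP, in the gas phase; a gap is called only where it is larger than 1.0 kcal/mol; the free energies are for 298.15 K, each molecule taken as an ideal gas at 1 atm; at the saddle point the two molecules move as one: of two molecules' translation and rotation only one molecule's is left, and the free energy counts that loss where the electronic energy does not.

For the cyanomethyl member the barrier in electronic energy is 23.3 kcal/mol, for the formyl member it is 25.6 kcal/mol; between the two lies a gap of 2.3 kcal/mol, the cyanomethyl member being the lower.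

The cyanomethyl member comes to a barrier of 35.7 kcal/mol in free energy, the formyl member to one of 37.6 kcal/mol; the cyanomethyl member's is the lower by 1.9 kcal/mol.

The barriers move by +12.4 kcal/mol for the cyanomethyl member and by +12.0 kcal/mol for the formyl member between electronic energy and free energy; the formyl member's barrier less the cyanomethyl member's makes a gap of +2.3 kcal/mol before the change and of +1.9 kcal/mol after, a move of 0.4 kcal/mol.

Across 214 counted pairs of 201 reactions in this class, a gap moves by 0.3 kcal/mol in the median where a barrier moves by 12.1 kcal/mol (sizes alone), and by 0.7 kcal/mol or less in eight pairs of ten; counted over the 120 pairs whose gap is called in electronic energy: the same order in free energy in 103, the other order in none, too close to call in 17; the count takes in this pair too.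

When a further pair of the class is taken up, the gap in free energy is estimated as the gap in electronic energy, plus or minus 0.7 kcal/mol in eight cases of ten; the barriers themselves move at least twice as far: 12.1 kcal/mol in the median against 0.3 kcal/mol; these numbers leave aside how near the harmonic treatment comes to the truth.

Here the gap moves by 0.4 kcal/mol, which is within the allowance of 0.7 kcal/mol; the order of the two holds, with the cyanomethyl member the lower in electronic energy as in free energy.

How often such an estimate holds was counted on some computed cases of the class; for further cases it may hold less often.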